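`c1ccc([N+:2](=[CH2:4])[O-:8])cc1.CC[C:3]#[C:6]C`

The ring in which the bonds change holds five atoms at the saddle point, O8, N2 and C4 from the nitrone and C3 and C6 from the alkyne, in the step `c1ccc([N+:2](=[CH2:4])[O-:8])cc1.CC[C:3]#[C:6]C>>CC[C:3]1=[C:6](C)[CH2:4][N:2](c2ccccc2)[O:8]1`. As drawn, from left to right, this step is a 1,3-dipolar cycloaddition of a nitrone to an alkyne. On the left, N2 carries the phenyl group and a formal positive charge; it is bonded to O8, which bears a formal negative charge, and joined by a double bond to the methylene end C4. In the alkyne, C3 bears the ethyl group and C6 the methyl group. Two bonds form: C4-C6 joins the methylene end to the carbon with the methyl group, and O8-C3 joins the oxygen to the carbon with the ethyl group. C4-N2 drops to a single bond. C6-C3, a triple bond on the left, stands as a double bond in the product. That product is a neutral ring of five atoms, with the phenyl group still on N2.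

The saddle point and the minima on both sides were optimised at B3LYP-D3(BJ)/def2-SVP, and each further level is a single point on those geometries. How high is the barrier at the level of the optimisation? What does each further level give for it, and how far does each of those numbers lie from the reference? What does each level give for the step from the two reactants to the ring?

Unless the sentence names something else, read every energy as electronic energy at B3LYP-D3(BJ)/def2-SVP in the gas phase and every barrier as measured from the separated molecules. For the saddle point, the calculation arrives at a barrier of 6.9 kcal/mol at B3LYP-D3(BJ)/def2-SVP in the gas phase, in electronic energy, above the separated molecules. The step as a whole carries a reaction energy of -53.9 kcal/mol at B3LYP-D3(BJ)/def2-SVP in the gas phase, in electronic energy, between the separate, relaxed molecules of the two sides.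

The first single point uses M06-2X/6-31G(d). The saddle point now stands at a barrier of 9.4 kcal/mol at M06-2X/6-31G(d)//B3LYP-D3(BJ)/def2-SVP in the gas phase, in electronic energy, above the separated molecules. For the whole step, the computed value is a reaction energy of -57.5 kcal/mol at M06-2X/6-31G(d)//B3LYP-D3(BJ)/def2-SVP in the gas phase, in electronic energy, between the separate, relaxed molecules of the two sides. With B3LYP-D3(BJ)/def2-SVP as the reference, M06-2X/6-31G(d)//B3LYP-D3(BJ)/def2-SVP gives a barrier, counted from the separated molecules, that is 2.5 kcal/mol higher, in electronic energy in the gas phase.

The second single point uses ωB97X-D/def2-TZVP. Here the saddle point stands at a barrier of 13.9 kcal/mol at ωB97X-D/def2-TZVP//B3LYP-D3(BJ)/def2-SVP in the gas phase, in electronic energy, above the separated molecules. The whole step comes out with a reaction energy of -51.3 kcal/mol at ωB97X-D/def2-TZVP//B3LYP-D3(BJ)/def2-SVP in the gas phase, in electronic energy, between the separate, relaxed molecules of the two sides. With B3LYP-D3(BJ)/def2-SVP as the reference, ωB97X-D/def2-TZVP//B3LYP-D3(BJ)/def2-SVP gives a barrier, counted from the separated molecules, that is 7.0 kcal/mol higher, in electronic energy in the gas phase.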